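We start with what the board shows. Here are the two four-membered rings, `C[C@H:2]1[CH:7]=[C:3](C[Si](C)(C)C)[O:6]1` and `C[C@H:2]1[CH:7]=[C:3](Oc2ccccc2)[O:6]1`. Going round the ring we meet O6, C2, C7 and C3. C2 carries a methyl group in both. C3 carries the one group we change: (trimethylsilyl)methyl in the one ring, phenoxy in the other. On opening, O6-C2 breaks, O6-C3 rises to a double bond, C3-C7 drops to a single bond and C7-C2 rises to a double bond. The changed group therefore sits on a reacting atom, one that has two of the bonds that change.

Before any numbers, let us hear a blind forecaster. The forecaster pictured an electron-poor unit over C2, C7 and C3 as O6-C2 stretched. The forecaster reasoned that a lone pair on the phenoxy oxygen would donate into that unit. It expected the (trimethylsilyl)methyl group to help less, with only its carbon-silicon bond to offer. The forecaster concluded that the phenoxy member would have the lower barrier, and it guessed a size for the gap as well.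

Energies are given in electronic energy at ωB97M-V/def2-TZVP//B3LYP-D3(BJ)/def2-SVP in the gas phase, unless something else is named, and a barrier is counted from the reactant at its lowest located minimum. The blind forecast that the phenoxy member would have the lower barrier holds: the barrier in electronic energy above the reactant at its lowest located minimum at ωB97M-V/def2-TZVP//B3LYP-D3(BJ)/def2-SVP in the gas phase for the phenoxy member, 20.1 kcal/mol, is lower than that for the (trimethylsilyl)methyl member, 25.0 kcal/mol. On the size of the gap, the blind forecast of 4.0 kcal/mol for the gap by which the phenoxy member would lie below the other, both barriers taken in electronic energy above the reactant at its lowest located minimum at ωB97M-V/def2-TZVP//B3LYP-D3(BJ)/def2-SVP in the gas phase, came out 0.9 kcal/mol too small, which counts as a hit. Going from the (trimethylsilyl)methyl group to the phenoxy group on C3, the barrier in electronic energy above the reactant at its lowest located minimum at ωB97M-V/def2-TZVP//B3LYP-D3(BJ)/def2-SVP in the gas phase of the phenoxy member lies 4.9 kcal/mol below that of the (trimethylsilyl)methyl member.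

Now we look inside the two transition states. By bond order is meant the Wiberg bond order in the IAO basis, by charge the IAO charge, at B3LYP-D3(BJ)/def2-SVP. We take the bond that breaks, O6-C2, and the oxygen at its end: the two members are about the same in the O6-C2 distance and the charge on O6, all at the transition state. Then the carbon at the other end of that bond: the calculation has C2 with a charge of 0.11 e at the transition state of the (trimethylsilyl)methyl member, beside C2 with a charge of 0.13 e at the transition state of the phenoxy member. Along the path, the transition state is central in both members.

Where does each step end? The drawn products are `C/C=C/C(=O)C[Si](C)(C)C`, a ketone, and `C/C=C/C(=O)Oc1ccccc1`, a phenyl ester. The reaction energy in electronic energy between the separate, relaxed molecules of the two sides at ωB97M-V/def2-TZVP//B3LYP-D3(BJ)/def2-SVP in the gas phase for the (trimethylsilyl)methyl member, -24.9 kcal/mol, is higher than that for the phenoxy member, -37.6 kcal/mol.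

One last look at the two barriers: the barrier in electronic energy above the reactant at its lowest located minimum at B3LYP-D3(BJ)/def2-SVP in the gas phase for the phenoxy member, 17.5 kcal/mol, is lower than that for the (trimethylsilyl)methyl member, 22.3 kcal/mol.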